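Which bonds have to be made and broken in `FC(F)(F)[C:8]#[N+:9][O-:4].COc1ccc(C[C:6]#[CH:1])cc1>>COc1ccc(C[c:6]2[c:8](C(F)(F)F)[n:9][o:4][cH:1]2)cc1`, and between which labelled atoms?

As drawn, from left to right, this step is a 1,3-dipolar cycloaddition of a nitrile oxide to an alkyne.

Two bonds have to be made: C8-C6 forms and O4-C1 forms. Nothing is broken as drawn. The nitrile oxide `[O-:4][N+:9]#[C:8]C(F)(F)F` carries a trifluoromethyl group on C8; C8 is triply bonded to N9, which bears the formal positive charge, and N9 is singly bonded to O4, which bears the formal negative charge. The alkyne `[CH:1]#[C:6]Cc1ccc(OC)cc1` is terminal: C1 carries the hydrogen, and C6 carries a methylene group that links it to a benzene ring with a methoxy group para to that methylene. The product `COc1ccc(C[c:6]2[cH:1][o:4][n:9][c:8]2C(F)(F)F)cc1` is an isoxazole, its five-membered ring running O4, N9, C8, C6, C1, with the trifluoromethyl group and the methylene group on neighbouring ring atoms and the hydrogen on the ring carbon next to oxygen. In a Kekulé drawing of that ring, C8-N9 is a double bond and C6-C1 is a double bond, each where the reactants have a triple bond.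

One level serves throughout, B3LYP-D3(BJ)/def2-SVP, and the energies are electronic; a barrier is counted from the separated molecules; the structures are the gas-phase ones throughout, and a solvent model is laid on them in single-point calculations. This step has a barrier of 7.2 kcal/mol in the gas phase and one of 9.3 kcal/mol in a conductor-like polarizable continuum model of acetonitrile: the change of medium shifts the barrier by +2.1 kcal/mol. Taking the 285 counted steps of the class together, the shift of the barrier has +2.0 kcal/mol as its median and +1.1 kcal/mol to +2.9 kcal/mol as the span of eight in ten; this step is one of the counted; it lies within that span. Turning to a further step of this class, to get the barrier in the conductor-like model of acetonitrile, add 2.0 kcal/mol to the one in the gas phase; the margin on that is 0.9 kcal/mol, the farthest that the span runs from its median; the margin takes up the spread of the shift: how near a continuum model comes to a real solvent is another matter. Carried out on this step, the rule gives 7.2 kcal/mol plus 2.0 kcal/mol, that is 9.2 kcal/mol; the barrier computed in the conductor-like model of acetonitrile is 9.3 kcal/mol; the gap, 0.1 kcal/mol, lies inside the margin; had nothing been added, 2.1 kcal/mol would lie between the two.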